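`[NH:9]=[CH2:5].ON[NH:7][CH3:3]`

On N7 of `ON[NH:7][CH3:3]` sit the methyl carbon C3, one hydrogen and a nitrogen that bears the hydroxyl group; in `[NH:9]=[CH2:5]` the methylene carbon C5 is doubly bonded to N9, which carries one hydrogen. The step as drawn is `[NH:9]=[CH2:5].ON[NH:7][CH3:3]>>ON[NH:7][CH2:5][NH:9][CH3:3]`. In the product, C5 stands as a methylene link between N7 and N9, and C3 sits on N9. C5-N7 and C3-N9 form, C3-N7 breaks, and C5-N9 drops to a single bond. The reacting atoms C3, N7, C5 and N9 form a ring of four atoms in the transition state.

From these structures one would expect the methyl transfer between the two nitrogens to be the costly part, with C3 handed across a small ring. The forecaster reasoned that this transfer would set the height of the barrier. It reasoned that the lone pair on N7 should reach toward C5 first, and that the charge separation from this contact would then drive C3 from N7 to N9. The forecaster pictured a single transition state reached in two stages, with the methyl migration lagging behind the addition of N7 to C5. The transition state should then be central, with the addition advanced and the methyl roughly midway.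

Along the path, the level is B3LYP-D3(BJ)/def2-SVP in the gas phase and the energies are given in electronic energy, unless something else is named; a barrier is counted from the complex of the two partners. Throughout, charges are IAO charges and bond orders are Wiberg bond orders in the IAO basis. Attention goes to C5-N7 and C3-N7: 51% into the stretch of the path in which the bonds change, the electronic energy at B3LYP-D3(BJ)/def2-SVP in the gas phase stands at 61.8 kcal/mol above the complex of the two partners; C5-N7 is 1.55 Å long (bond order 0.78), C3-N9 is 2.48 Å long (0.13), C3-N7 is 1.75 Å long (0.80).

Do C5-N7 and C3-N9 change together or one after the other? The blind forecast that C5-N7 would change before C3-N9 along the path holds: along the path C3-N9 lags behind C5-N7. C5-N7 reaches half of its change at 30% of the stretch of the path in which the bonds change, and C3-N9 reaches half of its change at 71% of that stretch. As for the form of the path, the blind forecast that the path would run in two stages does not hold: the path has a single stage.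

Where does the transition state lie? The transition state comes at 67% of the stretch of the path in which the bonds change. At this saddle point, at the transition state, C5-N7 is further along than C3-N9, and C5-N7 is further along than C3-N7 at the transition state. The blind forecast that the transition state would be central does not hold: judged by how far the bond changes have come at the transition state, 63% on average (under 40% early, over 60% late), the transition state is late; the per cent of the stretch says where it lies on the way, which is another measure.

The climb to this saddle point comes out as a barrier in electronic energy above the complex of the two partners at ωB97M-V/def2-TZVP//B3LYP-D3(BJ)/def2-SVP in the gas phase that comes to 74.4 kcal/mol. Beside it stands a barrier in electronic energy above the complex of the two partners at B3LYP-D3(BJ)/def2-SVP in the gas phase that comes to 71.6 kcal/mol. The blind forecast of 42.0 kcal/mol for the barrier in electronic energy above the complex of the two partners at B3LYP-D3(BJ)/def2-SVP in the gas phase lies 29.6 kcal/mol under the calculated value.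

The bond to watch next is C3-N9: 100% into the stretch of the path in which the bonds change, the electronic energy at B3LYP-D3(BJ)/def2-SVP in the gas phase stands at 38.4 kcal/mol above the complex of the two partners; C5-N7 is 1.43 Å long (bond order 1.00), C3-N9 is 1.89 Å long (0.91), C3-N7 is 2.32 Å long (0.05). The point at 100% of that stretch is not the path's end: its energy stands 60.6 kcal/mol above the minimum at the product end of the path. The calculation gives a reaction energy in electronic energy between the minima at the two ends of the path at B3LYP-D3(BJ)/def2-SVP in the gas phase that comes to -22.2 kcal/mol.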